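`C[N-:6][N+:8]#[C:4]C(F)(F)F.CN(C)C(=O)[C:5](C)=[CH2:3]`

Student: One saddle point, and I keep meeting several numbers for its barrier: which of them is "the barrier" of this step?

Tutor: Begin with the ring of five reacting atoms, C3, C4, N8, N6 and C5, in the reaction as drawn: `C[N-:6][N+:8]#[C:4]C(F)(F)F.CN(C)C(=O)[C:5](C)=[CH2:3]>>CN(C)C(=O)[C@@:5]1(C)[N:6](C)[N:8]=[C:4](C(F)(F)F)[CH2:3]1`. As drawn, from left to right, this step is a 1,3-dipolar cycloaddition of a nitrile imine to an alkene. Two bonds form, C4-C3 and N6-C5, and C3-C5 drops to a single bond. The trifluoromethyl group stands on C4, while C5 carries a methyl group and the dimethylamide group. In the product, C4-N8 is drawn as a double bond.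

Now let us put the open questions. How high does the saddle point between these structures stand? In which kind of energy is that height given, and from which starting point is it counted?

Take one convention to begin with: the level is ωB97M-V/def2-TZVP//B3LYP-D3(BJ)/def2-SVP in the gas phase, the energies are given in electronic energy and a barrier is counted from the separated molecules, unless something else is named. On that footing the step has a 4.5 kcal/mol barrier in electronic energy above the separated molecules at ωB97M-V/def2-TZVP//B3LYP-D3(BJ)/def2-SVP in the gas phase.

Now walk from one kind of energy to the next. The zero-point correction brings a 5.3 kcal/mol barrier in electronic energy with zero-point energy above the separated molecules at ωB97M-V/def2-TZVP//B3LYP-D3(BJ)/def2-SVP in the gas phase. Enthalpy comes next, with a 5.1 kcal/mol barrier in enthalpy above the separated molecules at ωB97M-V/def2-TZVP//B3LYP-D3(BJ)/def2-SVP in the gas phase.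

The free energy of activation is the difference in free energy between the saddle point and its starting point, the quantity that enters the rate constant of a step. The calculation assigns the step a 19.0 kcal/mol barrier in free energy (harmonic, 1 atm) above the separated molecules at ωB97M-V/def2-TZVP//B3LYP-D3(BJ)/def2-SVP in the gas phase. A different treatment of the low modes brings a 19.7 kcal/mol barrier in free energy (low modes after Grimme, 1 atm) above the separated molecules at ωB97M-V/def2-TZVP//B3LYP-D3(BJ)/def2-SVP in the gas phase.

The standard state comes at the end of this walk. The harmonic route ends at a 17.1 kcal/mol barrier in free energy (harmonic, 1 M) above the separated molecules at ωB97M-V/def2-TZVP//B3LYP-D3(BJ)/def2-SVP in the gas phase. The Grimme route ends at a 17.8 kcal/mol barrier in free energy (low modes after Grimme, 1 M) above the separated molecules at ωB97M-V/def2-TZVP//B3LYP-D3(BJ)/def2-SVP in the gas phase.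

Every height so far shares one zero. The two partners also form a complex, and that complex is a starting point of its own. Taking it as the zero, the step has an 11.9 kcal/mol barrier in electronic energy above the complex of the two partners at ωB97M-V/def2-TZVP//B3LYP-D3(BJ)/def2-SVP in the gas phase. Its free-energy companion is a 12.6 kcal/mol barrier in free energy (low modes after Grimme, 1 M) above the complex of the two partners at ωB97M-V/def2-TZVP//B3LYP-D3(BJ)/def2-SVP in the gas phase.

How far apart do the two zeros lie? Counted from the complex of the two partners the barrier in electronic energy at B3LYP-D3(BJ)/def2-SVP in the gas phase is 11.7 kcal/mol higher than counted from the separated molecules. One caution: in a basis of this size each partner borrows the other's basis functions once the two are close, which lowers the complex and the transition state by a few kcal/mol against the separated molecules (basis-set superposition).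

Where does the step lead? The step comes with a reaction energy that comes to -66.3 kcal/mol in electronic energy between the minima at the two ends of the path at ωB97M-V/def2-TZVP//B3LYP-D3(BJ)/def2-SVP in the gas phase. The path also carries a reaction energy that comes to -58.7 kcal/mol in electronic energy between the minima at the two ends of the path at B3LYP-D3(BJ)/def2-SVP in the gas phase.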